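`CC[C:2]#[N+:8][S-:4].C[C:1](C)=[CH:6]CC#N`

Two bonds have to be made, C2-C6 and S4-C1, in the reaction `CC[C:2]#[N+:8][S-:4].C[C:1](C)=[CH:6]CC#N>>CC[C:2]1=[N:8][S:4][C:1](C)(C)[C@H:6]1CC#N`. As drawn, from left to right, this step is a 1,3-dipolar cycloaddition of a nitrile sulfide to an alkene. In `CC[C:2]#[N+:8][S-:4]` an ethyl group stands on C2, C2 is triply bonded to N8, and N8 carries S4; the formal charges are plus on N8 and minus on S4. In `C[C:1](C)=[CH:6]CC#N` the double bond joins C1 and C6. C1 bears two methyl groups, and C6 bears one hydrogen and a cyanomethyl group. The chain C2, N8, S4 thus offers two end atoms, and the double bond offers two end atoms: C2 is joined to C6, and S4 is joined to C1. In the drawing C2-N8 becomes a double bond, C6-C1 drops to a single bond, and the formal charges on N8 and S4 are gone. The product `CC[C:2]1=[N:8][S:4][C:1](C)(C)[C@H:6]1CC#N` holds a five-membered ring of three carbons, one nitrogen and one sulfur. Read around that ring, the atoms run C2, N8, S4, C1, C6 and back to C2. The ethyl group on C2, the methyl groups on C1 and the cyano group of the side chain are bystanders in the drawing: none of their bonds changes. The structures leave open how high the barrier stands and where along the path the transition state lies.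

Energies are given in electronic energy at B3LYP-D3(BJ)/def2-SVP in the gas phase, unless something else is named, and a barrier is counted from the complex of the two partners. Charges are IAO charges and bond orders are Wiberg bond orders in the IAO basis. The pairs of atoms to watch are C2 with C6 and S4 with C1. 2% into the stretch of the path in which the bonds change, the electronic energy at B3LYP-D3(BJ)/def2-SVP in the gas phase stands at 10.6 kcal/mol above the complex of the two partners; C2-C6 is 2.66 Å long (bond order 0.04), S4-C1 is 3.00 Å long (0.06).

How high is the barrier? The calculation gives a 17.2 kcal/mol barrier in electronic energy above the complex of the two partners at B3LYP-D3(BJ)/def2-SVP in the gas phase, with a 20.8 kcal/mol barrier in electronic energy above the complex of the two partners at ωB97M-V/def2-TZVP//B3LYP-D3(BJ)/def2-SVP in the gas phase beside it. Where does the transition state lie? The transition state lies at 35% of the stretch of the path in which the bonds change. Judged by how far the bond changes have come, the transition state is early, and along the path the bonds change in one stage.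

What lengths and bond orders do C2-C6 and S4-C1 have on the far side of the transition state? 48% into the stretch of the path in which the bonds change, the electronic energy at B3LYP-D3(BJ)/def2-SVP in the gas phase stands at 14.9 kcal/mol above the complex of the two partners; C2-C6 is 2.06 Å long (bond order 0.51), S4-C1 is 2.62 Å long (0.42). At 48% of that stretch the path is not yet at its end: the energy there lies 45.2 kcal/mol above the minimum at the product end of the path. The step as a whole comes to a -30.3 kcal/mol reaction energy in electronic energy between the minima at the two ends of the path at B3LYP-D3(BJ)/def2-SVP in the gas phase. This step's reaction energy is better taken from ωB97M-V/def2-TZVP, which on the same geometries gives -38.6 kcal/mol.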